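Let us begin with what stays the same in both reactions, and for that you need them in front of you: `CCC(=O)/[C:6]([CH:9]=[CH2:4])=[CH:1]/[C:3](C)=[C:7]=O>>CCC(=O)[C:6]1=[CH:9][CH2:4][C:7](=O)[C:3](C)=[CH:1]1` for the propanoyl member and `C[C:3](/[CH:1]=[C:6](/c1ccc(Br)cc1)[CH:9]=[CH2:4])=[C:7]=O>>C[C:3]1=[CH:1][C:6](c2ccc(Br)cc2)=[CH:9][CH2:4][C:7]1=O` for the 4-bromophenyl member. Read the labels along the chain. C7 carries the oxygen and is double-bonded to C3, C3 carries a methyl group, and C3 is joined to C1, C1 to C6, C6 to C9, and C9 to the methylene end, C4. In each reaction, C7-C4 forms. That is the one new bond you will find in the drawing, and it closes the chain. Each product holds a six-membered ring.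

What else changes in the drawing? Go round the ring. C9-C4 drops to a single bond, and so do C7-C3 and C1-C6. C3-C1 rises to a double bond, and C6-C9 does too.

So what differs? Only the group on C6: propanoyl in one reaction, 4-bromophenyl in the other. Where is that relative to the reacting atoms? C6 gains no new bond, and it is bonded to neither C7 nor C4. You reach C4 from it in two bonds and C7 in three. The change therefore sits further off, on an atom whose two ring bonds, C1-C6 and C6-C9, are among those that switch.

That leaves you with some open questions. How high is the barrier in each member? How long is the new bond at each transition state? Where does each step end?

Take the energies on these terms: barriers are counted from the minimum at the reactant end of the path; unless something else is named they are given in electronic energy, in the gas phase, at ωB97M-V/def2-TZVP//B3LYP-D3(BJ)/def2-SVP. In the calculation, from the 4-bromophenyl member to the propanoyl member the barrier in electronic energy above the minimum at the reactant end of the path at ωB97M-V/def2-TZVP//B3LYP-D3(BJ)/def2-SVP in the gas phase goes down by 1.2 kcal/mol, from 10.0 kcal/mol to 8.8 kcal/mol.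

Now go to the transition states. There is one forming bond to ask about, so how long is it at that point? In the optimised structures, C7-C4 at the transition state of the 4-bromophenyl member, 2.23 Å, and that bond at the transition state of the propanoyl member, 2.26 Å, are about the same.

How far along the path does each saddle point stand? You need one definition here: by bond order is meant the Wiberg bond order in the IAO basis, at B3LYP-D3(BJ)/def2-SVP. Going by the computed changes, the transition state is early in both members.

And where does the step end? The calculation finds that the reaction energy in electronic energy between the minima at the two ends of the path at ωB97M-V/def2-TZVP//B3LYP-D3(BJ)/def2-SVP in the gas phase for the 4-bromophenyl member, -33.5 kcal/mol, and that for the propanoyl member, -33.1 kcal/mol, are about the same.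

Finally, here is another pair of numbers, and the comparison is yours to make. The calculation gives the propanoyl member a barrier for the propanoyl member of 5.5 kcal/mol in electronic energy above the minimum at the reactant end of the path at B3LYP-D3(BJ)/def2-SVP in the gas phase. Beside it, the 4-bromophenyl member has a barrier for the 4-bromophenyl member of 6.4 kcal/mol in electronic energy above the minimum at the reactant end of the path at B3LYP-D3(BJ)/def2-SVP in the gas phase.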